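One partner, `N#C[C:6]#[N+:3][O-:4]`, is a short chain of reacting atoms. A cyano group sits on C6, C6 is joined to N3, and N3 is joined to O4. N3 carries the formal positive charge and O4 the formal negative one. The other partner, `O=C[C:5](Br)=[CH2:2]`, has a carbon-carbon double bond between C5 and C2. C5 bears a bromine and a formyl group, while C2 is a methylene end with nothing on it but hydrogen. Each partner therefore offers two ends, C6 and O4 on the one side, C5 and C2 on the other.

Two pairings of these ends are open, and each makes two new bonds. On the substituted carbon at carbon path, C6-C5 and O4-C2 form: `N#C[C:6]#[N+:3][O-:4].O=C[C:5](Br)=[CH2:2]>>N#C[C:6]1=[N:3][O:4][CH2:2][C@@:5]1(Br)C=O`. On the substituted carbon at oxygen path, C6-C2 and O4-C5 form: `N#C[C:6]#[N+:3][O-:4].O=C[C:5](Br)=[CH2:2]>>N#C[C:6]1=[N:3][O:4][C@:5](Br)(C=O)[CH2:2]1`. Each product holds a ring of five atoms, made of C6, N3, O4, C5 and C2. In both rings the former double bond between C5 and C2 drops to a single bond, and C6-N3 ends as a double bond. The two rings differ in what stands next to what: the carbon bearing bromine and formyl is bonded to C6 in one product and to O4 in the other.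

Which pairing should carry the lower barrier? The forecaster reasoned that the filled orbital of the alkene would have its larger coefficient on C2. It reasoned that C6 would be the end of the dipole with the larger coefficient in the empty orbital. Matching these coefficients would put C6 onto C2 and O4 onto C5. The forecaster thought that a new bond from C6 to C5 would press the cyano group against the bromine and the formyl group. It reasoned that the small oxygen end would reach C5 with less trouble. The forecaster expected that the substituted carbon at oxygen path would have the lower barrier, and it guessed a size for the gap between the two.

Energies are given in electronic energy at ωB97M-V/def2-TZVP//B3LYP-D3(BJ)/def2-SVP in the gas phase, unless something else is named, and a barrier is counted from the separated molecules. On the order of the two paths, the blind forecast that the substituted carbon at oxygen path would have the lower barrier holds: the barrier in electronic energy above the separated molecules at ωB97M-V/def2-TZVP//B3LYP-D3(BJ)/def2-SVP in the gas phase on the substituted carbon at carbon path, 15.2 kcal/mol, is higher than that on the substituted carbon at oxygen path, 12.0 kcal/mol. The blind forecast of 3.5 kcal/mol for the gap by which the substituted carbon at oxygen path would lie below the other, both barriers taken in electronic energy above the separated molecules at ωB97M-V/def2-TZVP//B3LYP-D3(BJ)/def2-SVP in the gas phase, came out 0.3 kcal/mol too large, which counts as a hit.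

For the two paths as computed, the barrier in electronic energy above the separated molecules at ωB97M-V/def2-TZVP//B3LYP-D3(BJ)/def2-SVP in the gas phase of the substituted carbon at carbon path lies 3.2 kcal/mol above that of the substituted carbon at oxygen path. In the calculation, the substituted carbon at oxygen path is favoured over the substituted carbon at carbon path, of the paths computed. Turning to the two rings, the reaction energy in electronic energy between the separate, relaxed molecules of the two sides at ωB97M-V/def2-TZVP//B3LYP-D3(BJ)/def2-SVP in the gas phase on the substituted carbon at oxygen path, -50.4 kcal/mol, is lower than that on the substituted carbon at carbon path, -46.4 kcal/mol.

What do the transition states look like? For what comes now, by bond order is meant the Wiberg bond order in the IAO basis, by charge the IAO charge, at B3LYP-D3(BJ)/def2-SVP. The transition state is early in both paths. Take the substituted carbon at carbon path: C6-C5 has made 27% of its change in bond order at the transition state of the substituted carbon at carbon path, and O4-C2 has made 31% of its change in bond order. At the transition state of the substituted carbon at carbon path, O4-C2 and C6-C5 are about equally far along. Now the other path: C6-C2 has made 32% of its change in bond order at the transition state of the substituted carbon at oxygen path, and O4-C5 has made 15% of its change in bond order. At the transition state of the substituted carbon at oxygen path, C6-C2 is further along than O4-C5.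

And the charges on the reacting atoms? The two paths are about the same in the charge on C6 and the charge on O4, all at the transition state. The alkene carbons come next. The substituted carbon at oxygen path has -0.26 e on C2 at the transition state of the substituted carbon at oxygen path and -0.09 e on C5. The substituted carbon at carbon path has -0.20 e on C2 at the transition state of the substituted carbon at carbon path and -0.13 e on C5.

A final pair of barriers remains: the barrier in electronic energy above the separated molecules at B3LYP-D3(BJ)/def2-SVP in the gas phase on the substituted carbon at oxygen path, 7.6 kcal/mol, is lower than that on the substituted carbon at carbon path, 11.9 kcal/mol.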